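What could the forecaster see? It had the structures, the bonds that change, the level and the medium. It had no number from the calculation.

The reaction as drawn is `O=c1o[cH:9][cH:7][cH:3][cH:1]1.COC(=O)[C:8](OC(C)=O)=[CH2:2]>>COC(=O)[C@@:8]1(OC(C)=O)[C@@H:9]2OC(=O)[C@@H:1]([CH:3]=[CH:7]2)[CH2:2]1`.

As drawn, from left to right, this step is a Diels-Alder reaction of a 2-pyrone with an alkene.

Partner A is `O=c1[cH:1][cH:3][cH:7][cH:9]o1`, which bears C1, C3, C7 and C9, and partner B is `[CH2:2]=[C:8](OC(C)=O)C(=O)OC`, which bears C2 and C8.

What do the drawings show? The ring of partner A has six atoms: the carbonyl carbon, the ring oxygen, C9, C7, C3 and C1. C1 stands next to the carbonyl carbon, and C9 stands next to the ring oxygen. In partner B, C8 carries the ester group and the acetoxy group, and C2 is a bare methylene end. Two bonds form, C1-C2 and C9-C8. C2-C8, C1-C3 and C7-C9 drop to single bonds, and C3-C7 gains double-bond character. In the product, C1 and C9 are joined by three bridges of two atoms each: the lactone unit, C3-C7 and C2-C8. C8 keeps both of its groups.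

How would the two new bonds share the work? The forecaster pictured both forming in one kinetic step, though not to the same extent. It reasoned that the ester group would polarize the alkene and that C2 would be the more accessible end. Bonding at C2 should run ahead. The forecaster argued that the acetoxy oxygen would push density back into the alkene, and that C9-C8 should trail well behind. It also expected the carbonyl beside C1 and the ring oxygen beside C9 to reinforce that polarization. The forecaster concluded that the transition state would be clearly uneven, with a short C1-C2 contact and a stretched C9-C8 contact.

What would set the height of the barrier? The forecaster reasoned that the loss of pyrone conjugation and the doubly substituted carbon would push the barrier up from the complex.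

Where on the path would the saddle point lie? The forecaster concluded that the transition state would be early, because the partners would still be apart with one bond barely begun.

How high is the climb? Unless something else is named, an energy here is an electronic energy at ωB97M-V/def2-TZVP on geometries from B3LYP-D3(BJ)/def2-SVP in the gas phase, and a barrier is counted from the complex of the two partners. The calculation gives a 24.1 kcal/mol barrier in electronic energy above the complex of the two partners at ωB97M-V/def2-TZVP//B3LYP-D3(BJ)/def2-SVP in the gas phase. The blind forecast of 23.0 kcal/mol for the barrier in electronic energy above the complex of the two partners at ωB97M-V/def2-TZVP//B3LYP-D3(BJ)/def2-SVP in the gas phase came out 1.1 kcal/mol too low, which counts as a hit.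

What does bending the two partners cost? The electronic distortion energy of partner A at B3LYP-D3(BJ)/def2-SVP in the gas phase, 21.3 kcal/mol, is larger than that of partner B, 13.6 kcal/mol. Against that cost stands an electronic interaction energy of -21.3 kcal/mol between the two distorted partners at the transition state at B3LYP-D3(BJ)/def2-SVP in the gas phase.

What lies at the far end of the path? There the calculation has a reaction energy of -25.0 kcal/mol in electronic energy between the minima at the two ends of the path at ωB97M-V/def2-TZVP//B3LYP-D3(BJ)/def2-SVP in the gas phase.

Which way does charge pass between the partners? Bond orders are Wiberg bond orders in the IAO basis and charges are IAO charges, at B3LYP-D3(BJ)/def2-SVP. The frontier orbitals come first: the gap from the HOMO of partner A to the LUMO of partner B at B3LYP-D3(BJ)/def2-SVP, 5.3 eV, is smaller than the gap from the HOMO of partner B to the LUMO of partner A at B3LYP-D3(BJ)/def2-SVP, 5.6 eV. Partner A has given up 0.07 e of charge at the transition state, and partner B has taken up 0.07 e of charge at the transition state.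

How long is the first new bond at the saddle point? The bond C1-C2 ends at a C1-C2 distance of 1.56 Å at the product end of the path, and the optimised transition state has a C1-C2 distance of 2.10 Å at the transition state. The forecast of 2.15 Å for C1-C2 came out 0.05 Å too long, which counts as a hit.

And the second new bond? The bond C9-C8 ends at a C9-C8 distance of 1.56 Å at the product end of the path, and the optimised transition state has a C9-C8 distance of 2.27 Å at the transition state. The forecast of 2.60 Å for C9-C8 came out 0.33 Å too long.

What remains is the look of the transition state, and the bond orders speak to it. Within the ring of partner A, the computed structure has a C3-C7 bond order of 1.49, a C1-C3 bond order of 1.32 and a C7-C9 bond order of 1.36. The alkene unit of partner B shows a C2-C8 bond order of 1.39. For the new bonds, the bond order of C1-C2 at the transition state, 0.45, is larger than that of C9-C8, 0.32. C1-C2 has covered 47% of the way to its product bond order at the transition state, and C9-C8 has covered 34% of the way to its product bond order. On average the two forming bonds stand at 40% of their change in bond order, with a synchronicity of 0.84 at the transition state. The blind forecast that the transition state would be early does not hold: the saddle point is central.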